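What sits on and next to the reacting atoms can be read from the drawing: `CCC[C:3](=[CH2:2])[C:5](C(=O)OC)=[N+:8]=[N-:7]>>CCC[C:3]1=[C:5](C(=O)OC)[N:8]=[N:7][CH2:2]1`. The step drawn here, read from left to right, is a 1,5-electrocyclisation of a vinyldiazo compound to a 3H-pyrazole.

The reactant and the product are isomers. In the reactant, C2 is a methylene end, with two hydrogens and a double bond to C3. C3 carries the propyl chain, and its remaining bond runs to C5. C5 bears no hydrogen: it is joined to C3, to the carbonyl carbon of the methyl ester group and, by a double bond, to N8. N8 is in turn double-bonded to the terminal nitrogen N7. N8 bears the formal positive charge and N7 the formal negative charge. The reacting chain thus runs C2, C3, C5, N8, N7, and its two ends, C2 and N7, are unbonded in the reactant. The propyl chain and the ester group stand on its two inner carbons, C3 and C5, and both lie outside the bond changes as drawn.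

One new bond joins atoms that were apart: C2-N7 forms, and this closes the chain. C2-C3 drops to a single bond. C3-C5 rises to a double bond, and C5-N8 drops to a single bond. The drawing shows no bond breaking and no hydrogen changing place. The product holds a five-membered ring of C2, C3, C5, N8 and N7. C2 is now a ring methylene between C3 and N7, the propyl chain and the ester group stand on the two ends of the ring's carbon-carbon double bond, and the drawn structure carries no formal charges.

Counted from the reactant at its lowest located minimum: electronic energies, gas phase, geometries from B3LYP-D3(BJ)/def2-SVP throughout. This step's barrier reads 26.3 kcal/mol at B3LYP-D3(BJ)/def2-SVP and 27.5 kcal/mol at ωB97M-V/def2-TZVP, a move by +1.2 kcal/mol. Eight of ten of the 54 steps of its class computed alike show a move between -0.5 kcal/mol and +1.0 kcal/mol, with a median of +0.5 kcal/mol: this step lies over the upper end of that span. A small median move, +0.5 kcal/mol: what counts on a next step of this class computed alike is the allowance, 1.0 kcal/mol around the barrier at B3LYP-D3(BJ)/def2-SVP with the median added: it held in eight of ten or more of these steps. On this step itself 26.3 kcal/mol with the median added gives 26.8 kcal/mol, 0.7 kcal/mol from the 27.5 kcal/mol at ωB97M-V/def2-TZVP: within that allowance; the allowance is the longer of the span's two sides, so a step beyond the span's nearer end can still lie within the allowance; without the median added the miss is 1.2 kcal/mol; this step is itself among the 54 steps counted.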